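Start with the ring of five atoms in which the bonds change, and read it off the reaction as drawn: `C1CC1[N+:3](=[CH2:7])[O-:6].CS(=O)(=O)[C:4]#[N:2]>>CS(=O)(=O)[C:4]1=[N:2][CH2:7][N:3](C2CC2)[O:6]1`. On the left, C7 is a methylene end double-bonded to N3, and N3 also carries O6 and the cyclopropyl group. N3 has the formal plus charge and O6 the formal minus. In the other molecule, C4 is triple-bonded to N2 and bears the methylsulfonyl group. What must change? Two bonds form, C7-N2 and O6-C4, and the ring C4, N2, C7, N3, O6 closes. C7-N3 drops to a single bond, and N2-C4, drawn triple on the left, is drawn double in the product. The step drawn here, read from left to right, is a 1,3-dipolar cycloaddition of a nitrone to a nitrile.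

How high is the saddle point on this route? And when somebody says "the barrier", which number do they mean? Leave both questions open for a moment, and take the kinds of energy one at a time.

You need one convention to begin with: what follows is electronic energy at ωB97M-V/def2-TZVP on geometries from B3LYP-D3(BJ)/def2-SVP in the gas phase wherever nothing else is named, with each barrier counted from the separated molecules. On that footing, the calculation gives a barrier of 4.8 kcal/mol in electronic energy above the separated molecules at ωB97M-V/def2-TZVP//B3LYP-D3(BJ)/def2-SVP in the gas phase.

What happens once zero-point energy comes in? The saddle point now stands at a barrier of 6.5 kcal/mol in electronic energy with zero-point energy above the separated molecules at ωB97M-V/def2-TZVP//B3LYP-D3(BJ)/def2-SVP in the gas phase. Next you read a barrier of 5.9 kcal/mol in enthalpy above the separated molecules at ωB97M-V/def2-TZVP//B3LYP-D3(BJ)/def2-SVP in the gas phase. And free energy? The harmonic treatment has a barrier of 19.5 kcal/mol in free energy (harmonic, 1 atm) above the separated molecules at ωB97M-V/def2-TZVP//B3LYP-D3(BJ)/def2-SVP in the gas phase. Now take the low modes after Grimme, and you find a barrier of 20.2 kcal/mol in free energy (low modes after Grimme, 1 atm) above the separated molecules at ωB97M-V/def2-TZVP//B3LYP-D3(BJ)/def2-SVP in the gas phase.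

One choice remains. The standard state of a free energy for dissolved species is the fixed reference concentration at which each species is counted, in place of a fixed gas pressure. With that choice, the harmonic treatment comes to a barrier of 17.6 kcal/mol in free energy (harmonic, 1 M) above the separated molecules at ωB97M-V/def2-TZVP//B3LYP-D3(BJ)/def2-SVP in the gas phase. The treatment after Grimme stands at a barrier of 18.3 kcal/mol in free energy (low modes after Grimme, 1 M) above the separated molecules at ωB97M-V/def2-TZVP//B3LYP-D3(BJ)/def2-SVP in the gas phase.

From where do you count? Every number so far starts from the separated molecules. The second starting point has the two partners already together, and the computed value is a barrier of 15.5 kcal/mol in electronic energy above the complex of the two partners at ωB97M-V/def2-TZVP//B3LYP-D3(BJ)/def2-SVP in the gas phase. For the free energy after Grimme, the same saddle point has a barrier of 17.4 kcal/mol in free energy (low modes after Grimme, 1 M) above the complex of the two partners at ωB97M-V/def2-TZVP//B3LYP-D3(BJ)/def2-SVP in the gas phase.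

How far apart do the two zeros lie? Counted from the complex of the two partners the barrier in electronic energy at B3LYP-D3(BJ)/def2-SVP in the gas phase is 14.8 kcal/mol higher than counted from the separated molecules. Keep basis-set superposition in mind: with a double-zeta basis, partners that sit close use each other's basis functions, so the complex and the saddle point both come out a few kcal/mol too low relative to the separated molecules.

Where does the step lead? The step has a reaction energy of -16.3 kcal/mol in electronic energy between the minima at the two ends of the path at B3LYP-D3(BJ)/def2-SVP in the gas phase. It also has a reaction energy of -19.6 kcal/mol in electronic energy between the minima at the two ends of the path at ωB97M-V/def2-TZVP//B3LYP-D3(BJ)/def2-SVP in the gas phase.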